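`C[C-:4]([N+:5](CC#N)=[CH2:2])[CH:8]=[C:10](C)[CH3:1]>>C/[C:4]([N:5](CC#N)[CH3:2])=[CH:8]/[C:10](C)=[CH2:1]`

`C[C-:4]([N+:5](c1cccnc1)=[CH2:2])[CH:8]=[C:10](C)[CH3:1]>>C/[C:4]([N:5](c1cccnc1)[CH3:2])=[CH:8]/[C:10](C)=[CH2:1]`

The two reactions drawn here belong to one class: read from left to right, each is a [1,6] shift of hydrogen from a methyl group, cis to the dipole on the far carbon of the vinyl group, to the methylene end of a vinyl azomethine ylide, giving an N-methyl-1-aminodiene.

The single change between the two structures is the group on N5: the cyanomethyl member carries a methylene group bearing a cyano group there, and the 3-pyridyl member carries a pyridine ring, bonded through the ring carbon meta to the ring nitrogen. Each reactant is a vinyl azomethine ylide with formal charges on two neighbouring atoms. N5 bears the positive charge and is double-bonded to the methylene carbon C2. C4 bears the negative charge, a methyl group and a bond to N5. C4 is joined to C8, and C8 is double-bonded to C10, which carries two methyl groups; one of these is C1, the source of H1. The atoms and bonds are the same in both reactions: H1-C1 breaks and H1-C2 forms. N5-C2 drops to a single bond, C8-C4 rises to a double bond, C10-C8 drops to a single bond and C1-C10 rises to a double bond. The varied group is bonded to N5, the neighbour of C2 and of C4, and its own bond to N5 stays intact. Each product is uncharged: N5 is an amine nitrogen bearing the varied group, the new methyl group C2 and the diene carbon C4.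

For either member a barrier is the height above the reactant at its lowest located minimum; two barriers that lie 1.0 kcal/mol or less apart count as too close to call; one set of geometries, from B3LYP-D3(BJ)/def2-SVP, serves both levels; the numbers compared are electronic energies in the gas phase.

At B3LYP/def2-SVP the calculation gives 6.6 kcal/mol for the cyanomethyl member and 4.2 kcal/mol for the 3-pyridyl member, a gap of 2.4 kcal/mol with the 3-pyridyl member as the lower.

The barriers at B3LYP-D3(BJ)/def2-SVP are 5.6 kcal/mol for the cyanomethyl member and 5.1 kcal/mol for the 3-pyridyl member: the two lie 0.5 kcal/mol apart, too close to call.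

From B3LYP/def2-SVP to B3LYP-D3(BJ)/def2-SVP the cyanomethyl member's barrier moves by -1.0 kcal/mol and the 3-pyridyl member's by +0.9 kcal/mol; the gap, the 3-pyridyl member's barrier less the cyanomethyl member's, goes from -2.4 kcal/mol to -0.5 kcal/mol: a move of 1.9 kcal/mol.

For the 80 pairs counted in this class, which 81 reactions make up, a single barrier moves by a median of 1.1 kcal/mol, the gap of a pair by a median of 0.3 kcal/mol, signs left aside; eight of ten gaps stay within 0.9 kcal/mol; of the 47 pairs with a called gap at B3LYP/def2-SVP the order is the same at B3LYP-D3(BJ)/def2-SVP for 39, the other way round for none and too close to call for 8; the class's count takes in this pair too.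

If a further pair of this class is in question, the estimate of the gap at B3LYP-D3(BJ)/def2-SVP is the gap at B3LYP/def2-SVP, to within 0.9 kcal/mol in eight cases of ten; a barrier by itself moves by 1.1 kcal/mol in the median, at least twice as far as a gap (0.3 kcal/mol); none of these numbers says how accurate either level is.

Here the gap moves by 1.9 kcal/mol, which is beyond the allowance of 0.9 kcal/mol; the pair's order, called at B3LYP/def2-SVP, comes too close to call at B3LYP-D3(BJ)/def2-SVP.

How often such an estimate holds was counted on some computed cases of the class; for further cases it may hold less often.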